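Notes on this carbene and alkyne, to rebuild later. At the reactant end there are two separate molecules. The carbene `[Cl:9][C:6][Cl:5]` is a single carbon, C6, carrying Cl5 and Cl9 and nothing else. The alkyne `COC[C:1]#[CH:2]` has its triple bond between C1 and C2. C2 is the terminal carbon and carries one hydrogen. C1 carries a methylene group, and that methylene is linked through an oxygen to a methyl group. So the two carbons of the triple bond are different, and C6 has two different carbons to bond to.

The step drawn here, read from left to right, is an addition of a singlet carbene to an alkyne (a cyclopropene forms).

The product `COC[C:1]1=[CH:2][C@@:6]1([Cl:9])[Cl:5]` holds a three-membered ring. Its ring atoms are C1, C2 and C6. C6 there has four bonds: to C1, to C2, to Cl5 and to Cl9. The methylene group stays on C1 and the hydrogen stays on C2. The oxygen and the methyl group keep their connections on both sides of the arrow. Read off the drawings, two bonds form, C6-C2 and C6-C1, and nothing breaks. C2-C1 goes from a triple bond to a double bond, and that double bond is part of the ring.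

Several things are open. Where on the path does the transition state lie? How high is it? Do C6-C2 and C6-C1 change together, or one after the other? Is there a minimum between the two ends of the path? And where does the product end lie in energy?

Ground rules for the numbers: the level is B3LYP-D3(BJ)/def2-SVP in the gas phase and the energies are given in electronic energy, unless something else is named; a barrier is counted from the complex of the two partners. Charges are IAO charges and bond orders are Wiberg bond orders in the IAO basis.

Now along the path, from the reactant end. What to look at in the molecule is the pair of distances from C6 to the two alkyne carbons, each with its bond order. At 1% of the stretch of the path in which the bonds change the electronic energy at B3LYP-D3(BJ)/def2-SVP in the gas phase is 0.5 kcal/mol above the complex of the two partners, with C6-C2 at 2.55 Å (bond order 0.12), C6-C1 at 2.94 Å (0.09).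

Next comes the saddle point. The transition state lies at 17% of the stretch of the path in which the bonds change. Judged by how far the bond changes have come, the transition state is early. Its height comes out as a barrier of 1.0 kcal/mol in electronic energy above the complex of the two partners at B3LYP-D3(BJ)/def2-SVP in the gas phase. Beside it stands a barrier of 3.9 kcal/mol in electronic energy above the complex of the two partners at ωB97M-V/def2-TZVP//B3LYP-D3(BJ)/def2-SVP in the gas phase.

Now the sequence of the two new bonds. Along the path C6-C2 changes before C6-C1. Each bond has its own place on the path: C6-C2 is half changed at 32% of the stretch of the path in which the bonds change, and C6-C1 is half changed at 47% of that stretch.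

Is there a resting place on the way? The path runs in two stages through a single transition state, with no minimum between them.

Next, the same two carbon-carbon distances and bond orders again, at a point past the saddle. At 76% of the stretch of the path in which the bonds change the electronic energy at B3LYP-D3(BJ)/def2-SVP in the gas phase is 23.6 kcal/mol below the complex of the two partners, with C6-C2 at 1.44 Å (bond order 1.07), C6-C1 at 2.06 Å (0.66). At 76% of that stretch the path is not yet at its end: the energy there lies 42.9 kcal/mol above the minimum at the product end of the path. The full step carries a -66.5 kcal/mol reaction energy in electronic energy between the minima at the two ends of the path at B3LYP-D3(BJ)/def2-SVP in the gas phase.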